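Start with what the forecaster could see, and what stayed hidden. It had the two drawn structures, the bonds that change, the method and the medium. It had no energy, no distance and no bond order from the calculation. You are in the same position for a moment, so look at the reactant `C[CH:1]1O[C:2](N)=[N:6][C:8]1=O` and the product `C[CH:1]1O[C:2]1(N)[N:6]=[C:8]=O`.

What do the drawings tell you? The reactant is a ring of five atoms. C1 carries a methyl group and is bonded to the ring oxygen and to the carbonyl carbon C8. C2 carries the amino group and sits between the ring oxygen and N6. In the product C1-C2 forms and C1-C8 breaks. C1, the oxygen and C2 then make a ring of three atoms, and N6 and C8 hang outside it as an isocyanate chain that keeps the old carbonyl oxygen.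

How did the forecast run from there? The forecaster pictured C1 sliding from C8 over to C2 as a migrating carbon. The forecaster reasoned that a carbon-carbon single bond has to be given up and that a three-membered ring has to be bought in exchange. It reasoned that the amidine conjugation would be traded away for the isocyanate. The amino group on C2 and the methyl group on C1 were expected to help somewhat, but the forecaster judged that they could not pay for the small ring. The barrier was therefore expected to be very high. On the geometry, the forecaster argued that the small ring would only become a ring once C1 is already near C2. The saddle point should thus come late, with C1 bridging C2 and C8. The forming bond was expected to be stretched beyond a normal single bond, and the breaking bond was expected to be the longer of the two.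

Now to the calculation, beginning with the geometry. At the saddle point the reacting atoms C1, C2, N6 and C8 form a ring of four atoms. Where does the new bond stand? The optimised structure has C1-C2 at 1.85 Å at the transition state, against C1-C2 at 1.48 Å at the product end of the path. The blind forecast of 1.95 Å for C1-C2 at the transition state is 0.10 Å longer than the calculated value and counts as a hit. And the old bond? It starts with C1-C8 at 1.55 Å at the reactant end of the path, and at the saddle point you find C1-C8 at 2.25 Å at the transition state. On this second distance, the forecast of 2.15 Å for C1-C8 is 0.10 Å shorter than the calculated value and counts as a hit.

How far have the bonds come in electronic terms? A word on definitions: the charges are IAO charges and the bond orders are of Wiberg's kind, in the IAO basis, at B3LYP-D3(BJ)/def2-SVP. Counted that way, C1-C2 stands at 44% of its change in bond order at the transition state, and C1-C8 stands at 76% of its change in bond order. For the pair, the two forming and breaking bonds have made 60% of their change in bond order on average. As to where the saddle point lies on the path, the blind forecast that the transition state would be late does not hold: the saddle point is central.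

That leaves the height of the climb. The convention is this: the level is M06-2X/def2-TZVP//B3LYP-D3(BJ)/def2-SVP in the gas phase and the energies are given in electronic energy, unless something else is named; a barrier is counted from the minimum at the reactant end of the path. In the calculation the product end is reached with a reaction energy of 33.7 kcal/mol in electronic energy between the minima at the two ends of the path at M06-2X/def2-TZVP//B3LYP-D3(BJ)/def2-SVP in the gas phase. Does the choice of functional matter for the barrier? One alternative yields a barrier of 77.1 kcal/mol in electronic energy above the minimum at the reactant end of the path at ωB97M-V/def2-TZVP//B3LYP-D3(BJ)/def2-SVP in the gas phase. The reference value is a barrier of 76.1 kcal/mol in electronic energy above the minimum at the reactant end of the path at M06-2X/def2-TZVP//B3LYP-D3(BJ)/def2-SVP in the gas phase. The blind forecast of 58.0 kcal/mol for the barrier in electronic energy above the minimum at the reactant end of the path at M06-2X/def2-TZVP//B3LYP-D3(BJ)/def2-SVP in the gas phase lies 18.1 kcal/mol under the calculated value.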